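The bonds that have to be made and broken, each named by its atom labels, are read from the reaction `C[C:5]([C:1]#N)=[C:7](N)[NH2:6]>>C[C:5]#[C:7]N.N#[C:1][NH2:6]`. A class here gathers steps in which the same bonds change; in this step a carbon-nitrogen bond forms, a carbon-carbon bond breaks, a carbon-nitrogen bond breaks and a carbon-carbon double bond becomes a triple bond; its fellow members are steps that start from one molecule, from a public data set, recomputed here. Membership goes by the changing bonds and by which of them share an atom, not by what else the molecule bears; the largest member has 10 non-hydrogen atoms. N6-C1 is the one bond that forms, C5-C1 and C7-N6 are the two that break, and C7-C5 rises to a triple bond. The reactant, `C[C:5]([C:1]#N)=[C:7](N)[NH2:6]`, is an open-chain alkene whose two doubly bonded carbons are C5 and C7. C5 bears a methyl group and a cyano group, and the carbon of that cyano group is C1, triply bonded to its nitrogen. C7 bears two amino groups, and the nitrogen of one of them is N6, which carries two hydrogens. In the reactant, N6 and C1 are linked through C7 and C5, with no bond between them. At the saddle point the reacting atoms N6, C1, C5 and C7 form a ring of four atoms. One molecule gives two: the alkyne `C[C:5]#[C:7]N`, whose new triple bond joins C5, bearing the methyl group, to C7, bearing the remaining amino group; and cyanamide, `N#[C:1][NH2:6]`, in which C1 now bears N6 beside its triply bonded nitrogen. Both barriers are electronic energies in the gas phase, counted from the minimum at the reactant end of the path, on geometries from B3LYP-D3(BJ)/def2-SVP. From B3LYP/def2-SVP to B3LYP-D3(BJ)/def2-SVP this step's barrier goes from 93.2 kcal/mol to 93.6 kcal/mol: by +0.4 kcal/mol. In its class, 56 steps computed alike, the same change comes to -0.1 kcal/mol in the median and to between -1.1 kcal/mol and +0.5 kcal/mol in eight of ten: this step lies inside that span. From B3LYP/def2-SVP to B3LYP-D3(BJ)/def2-SVP the class hardly moves in the median, by -0.1 kcal/mol; a next step of this class computed alike is best given the allowance: 1.0 kcal/mol around its barrier at B3LYP/def2-SVP with the median added, which held for eight of ten or more of the counted steps. This step itself: 93.2 kcal/mol at B3LYP/def2-SVP against 93.6 kcal/mol at B3LYP-D3(BJ)/def2-SVP, 0.4 kcal/mol apart; with the median added 93.1 kcal/mol, 0.5 kcal/mol apart: within the allowance; for this one step adding the median widens the miss. This step is itself among the 56 steps counted.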